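`C/[C:2](=[N:1]\C1CC1)[N-:5][N+:3]#[C:7]c1c(F)c(F)c(F)c(F)c1F`

What does this ring closure do when the 2-chlorophenyl group on C7 is replaced by a pentafluorophenyl group?

The single change is that group on C7. Everything else stays as drawn: the methyl group on C2, the cyclopropyl ring on N1, and the chain that runs N1, C2, N5, N3, C7. Here is the pentafluorophenyl member with its atoms labelled: `C/[C:2](=[N:1]\C1CC1)[N-:5][N+:3]#[C:7]c1c(F)c(F)c(F)c(F)c1F>>C[c:2]1[n:1](C2CC2)[c:7](-c2c(F)c(F)c(F)c(F)c2F)[n:3][n:5]1`. The 2-chlorophenyl member is the same reaction, starting from `C/C(=N\C1CC1)[N-][N+]#Cc1ccccc1Cl`.

Let us read the drawing slowly. The reactant draws C7-N3 as a triple bond, C2-N1 as a double bond and N5-C2 as a single bond, with a positive charge on N3 and a negative charge on N5. The product draws all three as ring bonds and carries no formal charges. One new bond is drawn, C7-N1, and it closes the ring. The varied group therefore sits directly on an atom that gains a bond, and the other end of that new bond, N1, lies at the far side of the chain.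

That leaves three open questions. How high is the barrier for each member? How far apart are C7 and N1 at each transition state? Where does each step end?

Let us take the energies first: here the level is ωB97M-V/def2-TZVP//B3LYP-D3(BJ)/def2-SVP in the gas phase, energies are told in electronic energy and a barrier is measured from the reactant at its lowest located minimum, save where something else is named. Now the barrier itself. From the 2-chlorophenyl member to the pentafluorophenyl member the barrier in electronic energy above the reactant at its lowest located minimum at ωB97M-V/def2-TZVP//B3LYP-D3(BJ)/def2-SVP in the gas phase goes down by 1.5 kcal/mol, from 4.8 kcal/mol to 3.3 kcal/mol.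

Next, look at each transition state, starting with the one bond being made, the bond on the carbon that carries the changed group. In the optimised structures, C7-N1 at the transition state of the 2-chlorophenyl member, 2.41 Å, is shorter than that bond at the transition state of the pentafluorophenyl member, 2.49 Å. Before placing these saddle points on the path, one convention is needed: by bond order is meant the Wiberg bond order in the IAO basis, at B3LYP-D3(BJ)/def2-SVP. As for their place on the path, the transition state is early in both members.

The step ends at the products, `Cc1nnc(-c2c(F)c(F)c(F)c(F)c2F)n1C1CC1` and `Cc1nnc(-c2ccccc2Cl)n1C1CC1`. For this pair, the reaction energy in electronic energy between the reactant and the product, each at its lowest located minimum at ωB97M-V/def2-TZVP//B3LYP-D3(BJ)/def2-SVP in the gas phase for the pentafluorophenyl member, -66.1 kcal/mol, is lower than that for the 2-chlorophenyl member, -62.9 kcal/mol.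

You can also look at the method that produced the geometries. There, the barrier in electronic energy above the reactant at its lowest located minimum at B3LYP-D3(BJ)/def2-SVP in the gas phase for the 2-chlorophenyl member, 5.9 kcal/mol, is higher than that for the pentafluorophenyl member, 4.7 kcal/mol.

And the C7-N1 distance at the transition state, how does it go with the barrier?

In this pair the lower barrier in electronic energy above the reactant at its lowest located minimum at ωB97M-V/def2-TZVP//B3LYP-D3(BJ)/def2-SVP in the gas phase goes with the longer C7-N1 distance at the transition state.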